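`[O:8]=[CH:4][NH2:7].C#[C:5][CH:10](C=C)[NH2:3]`

You have four bonds to make or break here, C4-C5, O8-H3, C5-C10 and H3-N3, and this is the reaction that holds them: `[O:8]=[CH:4][NH2:7].C#[C:5][CH:10](C=C)[NH2:3]>>[H]/[N:3]=[CH:10]/C=C.C#[C:5][CH:4]([OH:8])[NH2:7]`. Sorted by what happens to the bonds, this step stands with steps that start from two molecules, from a public data set, recomputed alike, in which likewise a carbon-carbon bond forms, a hydrogen-oxygen bond forms, a carbon-carbon bond breaks, a hydrogen-nitrogen bond breaks, a carbon-nitrogen single bond becomes a double bond and a carbon-oxygen double bond becomes a single bond. In the steps of one class the same bonds change and the same ones share an atom; the members have at most 10 non-hydrogen atoms. What are you starting from? One molecule is formamide: C4 carries a hydrogen, the double-bonded O8 and the amino nitrogen N7. The other is a primary amine whose carbon C10 carries N3, a hydrogen, a vinyl group and an ethynyl group attached through C5. N3 bears two hydrogens, and H3 is one of them. What happens at the carbons? C5-C10 breaks and C4-C5 forms, and you can read this as the ethynyl group passing from C10 to C4. What happens at the heteroatoms? H3-N3 breaks and O8-H3 forms, C10-N3 rises to a double bond, and C4-O8 drops to a single bond. At the saddle point, C4, C5, C10, N3, H3 and O8 form a ring of six atoms, and N7 lies outside it. What is new in the products? One is an imine, with a hydrogen on N3 and the vinyl group on C10. In the other, C4 now bears the ethynyl group and the hydroxyl group of O8 beside N7. Geometries from B3LYP-D3(BJ)/def2-SVP; on them electronic energies in the gas phase, barriers from the separated molecules. From B3LYP/def2-SVP to B3LYP-D3(BJ)/def2-SVP this step's barrier goes from 60.0 kcal/mol to 53.4 kcal/mol: by -6.6 kcal/mol. Over 98 steps of the class, computed alike, that change has a median of -7.1 kcal/mol; its middle eight tenths run from -8.4 kcal/mol to -5.4 kcal/mol: this step lies inside that span. What carries over to a next step computed alike is the barrier at B3LYP/def2-SVP plus the class's median, with an allowance of 1.7 kcal/mol, as an estimate of the barrier at B3LYP-D3(BJ)/def2-SVP: eight of ten or more of the counted steps lay inside. This step's own barriers, 60.0 kcal/mol at B3LYP/def2-SVP and 53.4 kcal/mol at B3LYP-D3(BJ)/def2-SVP, differ by 6.6 kcal/mol; with the median added the sum reads 52.9 kcal/mol and misses by 0.5 kcal/mol: within the allowance. This step is one of the 98 steps counted.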